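Take this reaction and look at what hangs on its ring: `C[c:8]1[c:1](O)o[c:5](O)[cH:3]1>>C[C:8]1=[CH:3][C@@:5]2(O)O[C@:1]21O`. In this step a carbon-carbon bond forms, an aromatic carbon-carbon bond becomes a double bond, two aromatic carbon-carbon bonds become single bonds and two aromatic carbon-oxygen bonds become single bonds; the steps of its class, steps that start from one molecule, taken from a public data set and computed anew, all share this pattern of bonds between the same elements. For the class it counts which bonds change and which of them share an atom, nothing else in the molecule; no member has more than 10 non-hydrogen atoms. What does the reactant look like? It is a five-membered ring of four carbons and one oxygen. Which groups sit at the reacting atoms? C1 and C5 are the two carbons bonded to the ring oxygen, and each of them carries a hydroxyl group. C8 stands next to C1 and carries a methyl group. C3 stands between C5 and C8 and carries a hydrogen. Now, which bonds change? C1 and C5 share the ring oxygen as a neighbour, and C1-C5 forms between them as a new bond. C1-C8 drops to a single bond, C5-C3 drops to a single bond, and C8-C3 rises to a double bond. What do you get? The product has two new rings that share C1-C5: a three-membered ring of C1, C5 and the oxygen, and a four-membered ring of C1, C8, C3 and C5. C1 and C5 each now bear four single bonds. Both barriers count from the minimum at the reactant end of the path, at B3LYP-D3(BJ)/def2-SVP in the gas phase, with geometries and harmonic frequencies of that level; in this class one molecule passes through the saddle point. A barrier with zero-point energy is the electronic barrier plus the change in the energy that vibrations retain at absolute zero. A correction of -2.5 kcal/mol leads from this step's barrier of 89.5 kcal/mol in electronic energy to 87.0 kcal/mol with zero-point energy. Among 57 steps of this class the correction runs from -3.2 kcal/mol to -2.1 kcal/mol in four cases of five, with -2.8 kcal/mol as its median; the step told here lies inside that range. With 2.8 kcal/mol taken off, the electronic barrier met the barrier with zero-point energy within 0.7 kcal/mol in at least four of five counted steps; the same serves for a further step of the class. What the median correction gives here, 86.7 kcal/mol, misses the computed 87.0 kcal/mol by 0.3 kcal/mol: inside the margin.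

How often such an estimate holds was counted on some computed cases of the class; for further cases it may hold less often.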